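`C1CCC(/[CH:8]=[CH:3]\[CH2:5][O:7][C:9]#[N:1])C1>>C1CCC([C@@H:8]([N:1]=[C:9]=[O:7])[CH:3]=[CH2:5])C1`

`Clc1ccc(/[CH:8]=[CH:3]\[CH2:5][O:7][C:9]#[N:1])cc1>>Clc1ccc([C@H:8]([N:1]=[C:9]=[O:7])[CH:3]=[CH2:5])cc1`

Each of the two reactions drawn here, read from left to right, is a [3,3]-sigmatropic rearrangement of an allylic cyanate or thiocyanate to an isocyanate or isothiocyanate.

Same in both: an allylic cyanate chain. C5 is a methylene carrying O7, O7 carries the cyano carbon C9, and C9 is triple-bonded to N1. On the other side, C5 is attached to C3, and C3 is double-bonded to C8. As drawn, in both reactions, N1-C8 forms and O7-C5 breaks. Along the chain, C3-C8 drops to a single bond, C5-C3 rises to a double bond, C9-O7 rises to a double bond, and N1-C9 goes from triple to double. The reacting atoms form a ring of six atoms: N1, C9, O7, C5, C3 and C8.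

The one thing changed is the group on C8. The cyclopentyl member has a saturated five-membered carbon ring there. The 4-chlorophenyl member has a benzene ring with chlorine para to the point of attachment. In both, the group is bonded directly to C8, an atom that takes on a new bond, the one to N1. Each product is an isocyanate: C8 holds N1, one hydrogen, the varied group and a vinyl group made of C3 and C5, while N1, C9 and O7 form the isocyanate unit.

The barriers are told at B3LYP-D3(BJ)/def2-SVP, in the gas phase, all of them; which barrier is the lower is said only for gaps over 1.0 kcal/mol; both members' barriers are counted from the reactant at its lowest located minimum; both kinds of energy are asked on one set of geometries, optimised at B3LYP-D3(BJ)/def2-SVP, with the harmonic frequencies from there; 298.15 K and 1 atm, ideal gas, are the conditions of the free energies.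

In electronic energy the barrier is 15.0 kcal/mol for the cyclopentyl member and 14.4 kcal/mol for the 4-chlorophenyl member, a gap of 0.6 kcal/mol: too close to call.

In free energy the calculation gives 15.3 kcal/mol for the cyclopentyl member and 13.8 kcal/mol for the 4-chlorophenyl member: the two lie 1.5 kcal/mol apart, and the 4-chlorophenyl member has the lower barrier.

With the change of the kind of energy the cyclopentyl member's barrier moves by +0.3 kcal/mol and the 4-chlorophenyl member's by -0.6 kcal/mol; the 4-chlorophenyl member's barrier less the cyclopentyl member's makes a gap of -0.6 kcal/mol before the change and of -1.5 kcal/mol after, a move of 0.9 kcal/mol.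

Across 206 counted pairs of 148 reactions in this class, a gap moves by 0.4 kcal/mol in the median where a barrier moves by 0.6 kcal/mol (sizes alone), and by 1.1 kcal/mol or less in eight pairs of ten; of the 141 pairs whose gap is called in electronic energy, the order is kept in free energy by 125, turned round by none and too close to call for 16; this pair is one of those counted.

Should a further pair of this class come up, what the gap is in electronic energy serves as the estimate in free energy, and 1.1 kcal/mol is what eight of ten keep within; a single barrier moves further, though by less than twice as much: 0.6 kcal/mol in the median against 0.4 kcal/mol; the 1.1 kcal/mol comes from the spread of the gaps' moves and holds nothing of the error of the harmonic treatment.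

This pair's own move of the gap, 0.9 kcal/mol, lies within the 1.1 kcal/mol of eight in ten; and an order that cannot be called in electronic energy is called in free energy: the lower barrier is the 4-chlorophenyl member's.

How often such an estimate holds was counted on some computed cases of the class; for further cases it may hold less often.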